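Start with the drawing and nothing else: `COC(=O)[C:3](C)=[N+:6]=[N-:5].C[CH:4]=[S:8]>>COC(=O)[C@@:3]1(C)[N:6]=[N:5][C@@H:4](C)[S:8]1`. C3 carries an ester group and a methyl group, and a double bond joins it to N6, with N5 at the end of the chain. C4 carries a methyl group and a hydrogen, and a double bond joins it to S8. Partner A is `COC(=O)[C:3](C)=[N+:6]=[N-:5]`, which bears C3, N5 and N6, and partner B is `C[CH:4]=[S:8]`, which bears C4 and S8. The step drawn here, read from left to right, is a 1,3-dipolar cycloaddition of a diazo compound to a thiocarbonyl group.

The product holds a five-membered ring of C3, N6, N5, C4 and S8. Two bonds form, C3-S8 and N5-C4. C3-N6 drops to a single bond, and S8-C4 drops to a single bond. The drawing settles nothing else. How long are the new bonds at the saddle point? Which partner gives electrons? What does it cost to bend each partner into shape? How high is the climb, and where does the step end?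

Take the lengths. The optimised structure has lengths of 2.47 Å for C3-S8 and 2.14 Å for N5-C4 at the transition state. A length needs a yardstick, and the finished ring supplies one, with C3-S8 at 1.86 Å at the product end of the path and N5-C4 at 1.47 Å. How much of each bond exists by then? The bond orders are of Wiberg's kind, in the IAO basis and the charges are IAO charges, at B3LYP-D3(BJ)/def2-SVP. In these terms, C3-S8 stands at 32% of its change in bond order at the transition state, and N5-C4 stands at 35% of its change in bond order. Has one of the two new bonds come further than the other? At the transition state, N5-C4 and C3-S8 are about equally far along, with a synchronicity of 0.95 at the transition state. The bonds already present carry a bond order of 1.28 for C3-N6 at the transition state, a bond order of 1.52 for S8-C4 and a bond order of 2.25 for N6-N5. Where on the path does this structure lie? The two forming bonds have made 34% of their change in bond order on average, and this is an early transition state. Is there any intermediate stop to look for? The path has a single stage.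

Next, the direction of electron flow. Partner A has given up 0.14 e of charge at the transition state, and partner B has taken up 0.14 e of charge at the transition state. Do the frontier orbitals single out one direction? The gap from the HOMO of partner A to the LUMO of partner B at B3LYP-D3(BJ)/def2-SVP, 4.3 eV, and the gap from the HOMO of partner B to the LUMO of partner A at B3LYP-D3(BJ)/def2-SVP, 4.2 eV, are about the same.

Now the energies. Unless the sentence names something else, read every energy as free energy (low modes after Grimme, 1 M) at ωB97M-V/def2-TZVP on geometries from B3LYP-D3(BJ)/def2-SVP in the gas phase and every barrier as measured from the separated molecules. What does the bending cost, in electronic energy? The electronic distortion energy of partner B at B3LYP-D3(BJ)/def2-SVP in the gas phase, 5.2 kcal/mol, is smaller than that of partner A, 16.3 kcal/mol. Set against that cost stands an electronic interaction energy of -20.6 kcal/mol between the two distorted partners at the transition state at B3LYP-D3(BJ)/def2-SVP in the gas phase. And the climb itself? The calculation gives a barrier of 17.9 kcal/mol in free energy (low modes after Grimme, 1 M) above the separated molecules at ωB97M-V/def2-TZVP//B3LYP-D3(BJ)/def2-SVP in the gas phase. One question remains, the balance of the whole step. For that, the computed answer is a reaction energy that comes to -16.0 kcal/mol in free energy (low modes after Grimme, 1 M) between the separate, relaxed molecules of the two sides at ωB97M-V/def2-TZVP//B3LYP-D3(BJ)/def2-SVP in the gas phase.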